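The bonds to be made and broken, named by the atom labels of `CCC[C:2]#[N+:8][CH-:4]/[C:5](C)=[N:3]/C>>CCC[c:2]1[n:8][cH:4][c:5](C)[n:3]1C`, amount to one new bond, C2-N3, and no bond lost outright. The step drawn here, read from left to right, is a ring closure of a C-imidoyl nitrile ylide to an imidazole. The reactant, `CCC[C:2]#[N+:8][CH-:4]/[C:5](C)=[N:3]/C`, is an open chain that runs C2, N8, C4, C5, N3. C2 stands at one end of this chain: it bears a propyl group and is joined to N8 by a triple bond. N8 has two neighbours, C2 and C4, and carries the formal positive charge. C4 carries the formal negative charge; it bears one hydrogen and is joined by single bonds to N8 and C5. C5 bears a methyl group and is joined to N3 by a double bond. N3 stands at the other end of the chain and bears a methyl group of its own. The two formal charges cancel, so the molecule is neutral overall. C2 and N3 have no bond between them in the reactant. Joining these two ends, C2-N3 forms and closes a five-membered ring. Written with localised bonds, the ring shows three further changes in the same step: C4-C5 rises to a double bond, C5-N3 drops to a single bond, and C2-N8, drawn triple in the reactant, is drawn double. In the product, `CCC[c:2]1[n:8][cH:4][c:5](C)[n:3]1C`, the new ring holds C2, N8, C4, C5 and N3; N3 is now bonded to two ring carbons as well as its methyl group, N8 bears no substituent, and no formal charge remains. Barriers from the reactant at its lowest located minimum, in electronic energy, in the gas phase, on geometries optimised at B3LYP-D3(BJ)/def2-SVP. At B3LYP-D3(BJ)/def2-SVP this step's barrier is 2.3 kcal/mol, at ωB97M-V/def2-TZVP 1.2 kcal/mol: a move by -1.1 kcal/mol. Eight of ten of the 42 steps of its class computed alike show a move between -0.9 kcal/mol and +1.0 kcal/mol, with a median of -0.5 kcal/mol: this step lies under the lower end of that span. A small median move, -0.5 kcal/mol: what counts on a next step of this class computed alike is the allowance, 1.5 kcal/mol around the barrier at B3LYP-D3(BJ)/def2-SVP with the median added: it held in eight of ten or more of these steps. This step's own sum, 1.8 kcal/mol, misses its barrier at ωB97M-V/def2-TZVP by 0.6 kcal/mol: within the allowance; that allowance is the span's longer side: a step can lie beyond the nearer end of the span and within the allowance; taken as it is, the barrier at B3LYP-D3(BJ)/def2-SVP misses that at ωB97M-V/def2-TZVP by 1.1 kcal/mol; this step is itself among the 42 steps counted.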